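Notes to self, starting from what sits at the reacting atoms of `Fc1ccccc1[C:6]#[N+:1][CH2-:2]` and `C1CC[C:8](=[O:4])C1`. C6 carries a benzene ring with a fluorine on the ring carbon next to the point of attachment, and C6 is triply bonded to N1, which has a formal positive charge. N1 is singly bonded to C2, a methylene end with a formal negative charge. The partner is cyclopentanone, a ring of five carbons with one carbonyl group. C8 is that carbonyl carbon, flanked by two ring methylene groups, and O4 is its oxygen, bonded to C8 alone. The step as drawn: `Fc1ccccc1[C:6]#[N+:1][CH2-:2].C1CC[C:8](=[O:4])C1>>Fc1ccccc1[C:6]1=[N:1][CH2:2][O:4][C:8]12CCCC2`. The step drawn here, read from left to right, is a 1,3-dipolar cycloaddition of a nitrile ylide to a carbonyl group.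

The product side is one neutral molecule, `Fc1ccccc1[C:6]1=[N:1][CH2:2][O:4][C:8]12CCCC2`, with no formal charges. Two bonds are new: C6-C8 forms and C2-O4 forms. C8-O4 drops to a single bond. The triple bond of the ylide appears as a carbon-nitrogen double bond in the product, an imine unit. On the drawing, no bond breaks outright. The new ring has five atoms, running C6, N1, C2, O4, C8 and back to C6. C8 is a spiro centre, shared between this ring and the old carbocycle, and carries O4, C6 and two ring methylene groups. C2 is a methylene group between N1 and O4. C6 carries the fluorinated benzene ring, the double bond to N1 and the single bond to C8.

Electronic energies in the gas phase are used throughout; both levels are run on one set of geometries, from B3LYP-D3(BJ)/def2-SVP; a reaction energy is the difference between the separate, relaxed molecules of the two sides. For this step the calculation gives a reaction energy of -43.2 kcal/mol at B3LYP/def2-SVP and of -52.1 kcal/mol at B3LYP-D3(BJ)/def2-SVP; that is a shift of -8.9 kcal/mol. For this class (66 counted steps), the median shift is -7.1 kcal/mol, with eight of ten between -8.9 kcal/mol and -5.2 kcal/mol; among those counted, this step lies at the lower end of that span. On a further step of the class, the class's rule gives that step's reaction energy at B3LYP-D3(BJ)/def2-SVP as the one at B3LYP/def2-SVP less 7.1 kcal/mol, with a margin of 1.9 kcal/mol, as far as that span reaches from the median; it is the shift's spread that the margin measures: how near either level comes to the true value is another matter. For this step the rule yields -43.2 kcal/mol less 7.1 kcal/mol, that is -50.3 kcal/mol, against -52.1 kcal/mol at B3LYP-D3(BJ)/def2-SVP; the difference, 1.8 kcal/mol, is inside the margin; the rule aside, 8.9 kcal/mol separates the value at B3LYP/def2-SVP from the value at B3LYP-D3(BJ)/def2-SVP.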